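`CC[C:8](CC)=[CH:3][CH2:6][N:7]=[N+:2]=[N-:5]`

N5-C8 is the bond to make and N7-C6 is the bond to break in `CC[C:8](CC)=[CH:3][CH2:6][N:7]=[N+:2]=[N-:5]>>CC[C:8](CC)([CH:3]=[CH2:6])[N:5]=[N+:2]=[N-:7]`.

As drawn, from left to right, this step is a [3,3]-sigmatropic shift of an allylic azide (Winstein rearrangement).

What is the molecule on the left? It is an azide, a chain of three nitrogens in the sequence N7, N2, N5, bound through N7 to the methylene carbon C6. Its carbon chain runs C6, C3, C8, with the double bond between C3 and C8.

What is the molecule on the right? It is an azide as well, built from the same atoms. The same three nitrogens are now bound through N5 to C8, and C3 and C6 make up a terminal vinyl group on C8.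

What becomes of the bonds in the carbon chain? C3-C8 drops to a single bond. C6-C3 rises to a double bond.

Where does the formal negative charge stand? It is drawn on N5 in the molecule on the left, the terminal nitrogen that is free of carbon there. On the right it is drawn on N7, which is then the terminal nitrogen free of carbon.

What sits at the two carbons that change partners? C8 carries two ethyl groups and no hydrogen. C6 carries two hydrogens.

The level is B3LYP-D3(BJ)/def2-SVP in the gas phase, for geometries and harmonic frequencies too; each reaction energy is the difference between the reactant and the product, each at its lowest located minimum: what the product side has, less what the reactant side has; throughout this class one molecule becomes another. The correction of this step is -0.8 kcal/mol: its reaction energy is -0.5 kcal/mol in electronic energy and -1.3 kcal/mol with zero-point energy. Zero-point energy is what vibrations hold even at absolute zero; as many molecules leave as entered, and what changes is how stiff the vibrations are. Whatever the class, over 14,077 computed steps in which one molecule becomes another, the largest with 26 non-hydrogen atoms, the correction has a median of 0.0 kcal/mol, and four in five lie between -0.9 kcal/mol and +1.8 kcal/mol; without a class to go by, the estimate is the electronic reaction energy itself, give or take 1.8 kcal/mol. Among 108 counted steps of this class the median correction is -0.5 kcal/mol; -0.9 kcal/mol to -0.3 kcal/mol holds four in five; this step lies inside that range. Knowing the class sharpens the estimate: take 0.5 kcal/mol off the electronic reaction energy of a further step to reach the one with zero-point energy, margin 0.4 kcal/mol (how far that range reaches from its median); neither margin says how accurate a reaction energy is at this level: each measures the spread of the correction. On this step the coarser rule adds nothing: -0.5 kcal/mol against -1.3 kcal/mol computed, 0.8 kcal/mol apart, inside the coarser rule's margin of 1.8 kcal/mol. The class's rule yields -0.5 kcal/mol less 0.5 kcal/mol, that is -1.0 kcal/mol, and leaves 0.3 kcal/mol to the computed -1.3 kcal/mol: inside the class's margin of 0.4 kcal/mol; here the class's rule comes nearer.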